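Which atoms change partners when this alcohol meets this carbonyl oxide, and what can I carry over to a further step of the same class?

Let us start with the groups around the reacting atoms in `C[C:1](C)=[O+:7][O-:9].COC(C[OH:8])OC>>COC(C[O:8][C:1](C)(C)[O:7][OH:9])OC`. The step drawn here, read from left to right, is an addition of the O-H bond of a single water or alcohol molecule across a carbonyl oxide, computed in the gas phase.

On the left stands the carbonyl oxide `C[C:1](C)=[O+:7][O-:9]`. Its C1 bears two methyl groups and is double-bonded to O7. O7 carries a positive formal charge and is singly bonded to O9, which carries a negative one. Beside it stands the alcohol `COC(C[OH:8])OC`. Its O8 bears H8 and a methylene carbon, and that methylene is attached to a carbon bearing two methoxy groups and one hydrogen.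

On the right stands a single molecule, `COC(C[O:8][C:1](C)(C)[O:7][OH:9])OC`. The C1-O8 bond is new, and it joins the two partners. The O8-H8 bond breaks, and H8 passes to O9, where the O9-H8 bond forms. The C1-O7 bond drops to a single bond. C1 now bears four single-bonded groups: two methyl groups, O7 and O8. O7 and O9 carry no formal charge on this side, and O9 ends a hydroperoxide group on C1.

Electronic energies in the gas phase are used throughout; the two levels differ in how the energy is computed, not in the structures: the geometries are those of B3LYP-D3(BJ)/def2-SVP; each reaction energy is taken between the separate, relaxed molecules of the two sides. This step's reaction energy reads -45.6 kcal/mol at M06-2X/def2-TZVP and -45.0 kcal/mol at ωB97M-V/def2-TZVP: the reaction energy shifts by +0.6 kcal/mol. Within the class, over 95 counted steps, the shift has its median at +1.6 kcal/mol; +0.5 kcal/mol to +2.2 kcal/mol holds eight of ten; this step, one of those counted, lies inside that span. With a further step of this class in hand, the estimate of the reaction energy at ωB97M-V/def2-TZVP is the value at M06-2X/def2-TZVP plus 1.6 kcal/mol, usually to within 1.1 kcal/mol (how far that span reaches from its median); what the margin covers is the shift's spread among the counted steps, not the error of either level. On this step: -45.6 kcal/mol plus 1.6 kcal/mol gives -44.0 kcal/mol, where ωB97M-V/def2-TZVP gives -45.0 kcal/mol; the difference, 1.0 kcal/mol, is inside the margin.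

How often such an estimate holds was counted on some computed cases of the class; for further cases it may hold less often.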